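`COC(=O)[N:7]=[N+:9]=[N-:5].CCC[C:4](C)=[CH2:1]`

The first thought on seeing these two structures would go to the ester group on N7, expected to draw electron density out of the nitrogen chain. The step as drawn is `COC(=O)[N:7]=[N+:9]=[N-:5].CCC[C:4](C)=[CH2:1]>>CCC[C@@:4]1(C)[N:5]=[N:9][N:7](C(=O)OC)[CH2:1]1`.

As drawn, from left to right, this step is a 1,3-dipolar cycloaddition of an azide to an alkene.

Partner A is `COC(=O)[N:7]=[N+:9]=[N-:5]`, which bears N5, N7 and N9, and partner B is `[CH2:1]=[C:4](C)CCC`, which bears C1 and C4.

N7 carries the ester group, N9 stands in the middle of the nitrogen chain and N5 sits at its free end. C4 carries a methyl group and a three-carbon chain, while C1 is a bare methylene end. In the drawn product, N7-C1 and N5-C4 are new bonds, and they close a five-membered ring of C1, C4, N5, N9 and N7. C1-C4 drops to a single bond, and N7-N9 drops to a single bond. N5 and N9 share the double bond of the ring. Every atom of both partners ends up in the product.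

The forecaster reasoned that the ester group would lower the empty orbital of partner A, and that the two alkyl groups on C4 would make partner B the electron-rich side. It expected C1 to be the most nucleophilic and most open end of the alkene, which would give a short N7-C1 contact at the transition state. For N5-C4 it expected a stretched contact, because C4 already carries three carbons. The forecaster expected the two contacts to differ clearly in length. The forecaster reasoned that the ester group would help the barrier and that the extra substituent on C4 would hurt it. The forecaster judged the transition state to be central, mistakenly setting long forming bonds on one side of the argument and a strongly exothermic reaction on the other, though as a rule both point to an early transition state.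

Now to the calculation, one contact at a time. On the methylene side it reports N7-C1 measuring 1.46 Å at the product end of the path, and N7-C1 measuring 2.18 Å at the transition state. The forecast of 2.10 Å for N7-C1 is 0.08 Å shorter than the calculated value and counts as a hit. The other new contact, at the carbon bearing the two alkyl groups, comes with N5-C4 measuring 1.50 Å at the product end of the path, and N5-C4 measuring 2.16 Å at the transition state. The forecast of 2.40 Å for N5-C4 is 0.24 Å longer than the calculated value. N7-C1 at the transition state, 2.18 Å, and N5-C4, 2.16 Å, are about the same.

The structure between the two ends of the path has a single imaginary frequency of 308i cm-1. Of the stretching of the two forming bonds in the imaginary mode, N7-C1 makes up 35%, and of the stretching of the two forming bonds in the imaginary mode, N5-C4 makes up 65%. Along the path the bonds change in one stage.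

Charges are IAO charges and bond orders are Wiberg bond orders in the IAO basis, at B3LYP-D3(BJ)/def2-SVP. How far have the bonds come on the way to the ring? The two contacts being made show N7-C1 with a bond order of 0.30 at the transition state and N5-C4 with a bond order of 0.33. The bonds of the starting skeleton show N7-N9 with a bond order of 1.35, C1-C4 with a bond order of 1.52 and N9-N5 with a bond order of 2.13. N7-C1 stands at 31% of its change in bond order, and N5-C4 stands at 35% of its change in bond order. On average the two forming bonds stand at 33% of their change in bond order. The blind forecast that the transition state would be central does not hold: this is an early transition state.

Next, which way does electron density move between the partners? Partner B has given up 0.14 e of charge at the transition state, and partner A has taken up 0.14 e of charge at the transition state.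

For the energies, here the level is ωB97M-V/def2-TZVP//B3LYP-D3(BJ)/def2-SVP in the gas phase, energies are told in electronic energy and a barrier is measured from the separated molecules, save where something else is named. The orbitals of the two partners give a first handle on the pairing: the gap from the HOMO of partner B to the LUMO of partner A at B3LYP-D3(BJ)/def2-SVP, 5.2 eV, is smaller than the gap from the HOMO of partner A to the LUMO of partner B at B3LYP-D3(BJ)/def2-SVP, 8.5 eV.

Bending the two molecules into their shapes at the top of the path has a price, and the electronic distortion energy of partner A at B3LYP-D3(BJ)/def2-SVP in the gas phase, 23.4 kcal/mol, is larger than that of partner B, 7.1 kcal/mol. The contact between the bent partners brings an electronic interaction energy of -16.2 kcal/mol between the two distorted partners at the transition state at B3LYP-D3(BJ)/def2-SVP in the gas phase.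

Over the whole step there is a reaction energy of -33.3 kcal/mol at ωB97M-V/def2-TZVP//B3LYP-D3(BJ)/def2-SVP in the gas phase, in electronic energy, between the separate, relaxed molecules of the two sides.

That leaves the climb itself. One figure for it is a barrier of 14.4 kcal/mol at B3LYP-D3(BJ)/def2-SVP in the gas phase, in electronic energy, above the separated molecules. The second figure is a barrier of 21.8 kcal/mol at ωB97M-V/def2-TZVP//B3LYP-D3(BJ)/def2-SVP in the gas phase, in electronic energy, above the separated molecules. The blind forecast of 19.0 kcal/mol for the barrier in electronic energy above the separated molecules at ωB97M-V/def2-TZVP//B3LYP-D3(BJ)/def2-SVP in the gas phase lies 2.8 kcal/mol under the calculated value.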